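`c1ccc([C:4]2=[C:2](C3CCC3)[C:9](=[O:5])[C:3](=[O:10])[O:1]2)cc1>>[O+:10]#[C-:3].c1ccc([C:4](=[O:1])[C:2](C2CCC2)=[C:9]=[O:5])cc1`

`O=C[C:2]1=[C:4](c2ccccc2)[O:1][C:3](=[O:10])[C:9]1=[O:5]>>O=C[C:2]([C:4](c1ccccc1)=[O:1])=[C:9]=[O:5].[C-:3]#[O+:10]`

Read from left to right, both reactions drawn here are of one class: each is a loss of carbon monoxide from a furan-2,3-dione to an alpha-oxoketene.

One change separates the two drawings: C2 carries a cyclobutyl ring in the cyclobutyl member and a formyl group in the formyl member, and everything else is drawn alike. Each reactant is a five-membered ring with one ring oxygen. Going round the ring: O1, C3, C9, C2, C4, then back to O1. C3 carries the carbonyl oxygen O10, C9 carries the carbonyl oxygen O5, and C4 carries a phenyl ring. C2 and C4 share the ring's double bond.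

Two bonds break and none forms, the same in both members. O1-C3 breaks and C3-C9 breaks, so C3 is cut out of the ring with O10 still attached; C3-O10 rises to a triple bond, and that pair is the carbon monoxide. What remains is an open chain. O1-C4 rises to a double bond, which makes C4 a ketone carbon bearing the phenyl ring. C2-C4 drops to a single bond. C9-C2 rises to a double bond, which makes C9 the ketene carbon, bonded to O5 and C2.

The changed group stays on C2 from start to end. C2 is an end of neither breaking bond, but it is directly bonded to C9, which is an end of one of them. In each product ketene, C2 carries the changed group, the ketone carbon C4 and the ketene carbon C9.

Both kinds of energy are asked on one set of geometries, optimised at B3LYP-D3(BJ)/def2-SVP, with the harmonic frequencies from there; both members' barriers are counted from the reactant at its lowest located minimum; the level and the medium stay the same throughout: B3LYP-D3(BJ)/def2-SVP, in the gas phase; two barriers that lie 1.0 kcal/mol or less apart count as too close to call; to get the zero-point-corrected energy, the harmonic vibrations' zero-point energy is added to the electronic energy.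

For the cyclobutyl member the barrier in electronic energy is 34.2 kcal/mol, for the formyl member it is 32.7 kcal/mol; the formyl member's is the lower by 1.5 kcal/mol.

In the zero-point-corrected energy the calculation gives 31.2 kcal/mol for the cyclobutyl member and 29.5 kcal/mol for the formyl member; the gap is 1.7 kcal/mol, and the lower barrier is the formyl member's.

Between electronic energy and the zero-point-corrected energy the two barriers move by -3.0 kcal/mol (the cyclobutyl member) and -3.2 kcal/mol (the formyl member); the formyl member's barrier less the cyclobutyl member's makes a gap of -1.5 kcal/mol before the change and of -1.7 kcal/mol after, a move of 0.2 kcal/mol.

With 345 pairs of 238 reactions of this class counted, the same change of the kind of energy moves a barrier by 2.8 kcal/mol in the median and a pair's gap by 0.1 kcal/mol, sizes without sign; eight of ten gaps move by 0.2 kcal/mol or less; of the 196 pairs whose gap is called in electronic energy, the order is kept in the zero-point-corrected energy by 191, turned round by none and too close to call for 5; the count holds this pair too.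

When a further pair of the class is taken up, take the gap in electronic energy as the estimate of the gap in the zero-point-corrected energy, usually to within 0.2 kcal/mol; against a gap's 0.1 kcal/mol, a barrier's own median move is 2.8 kcal/mol: twice as much or more; none of these numbers says how accurate the harmonic treatment is.

This pair's gap moves by 0.2 kcal/mol, within the 0.2 kcal/mol that eight of ten keep; the pair's order holds: the formyl member has the lower barrier in electronic energy and in the zero-point-corrected energy.

How often such an estimate holds was counted on some computed cases of the class; for further cases it may hold less often.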